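The groups on and next to the reacting atoms can be read straight from the drawing: `C[C:4](=[O:9])[C:2](c1ccccn1)=[C:3]=[O:5].C[C:6]#[CH:10]>>C[c:4]1[o:9][c:6](C)[cH:10][c:3](=[O:5])[c:2]1-c1ccccn1`. The step drawn here, read from left to right, is a [4+2] cycloaddition of an alpha-oxoketene with an alkyne to a 4H-pyran-4-one. In the ketene, C2 is double-bonded to C3, and C3 carries O5 as the terminal oxygen of the cumulated chain. C2 has two further substituents: a pyridine ring, joined through the ring carbon next to its nitrogen, and an acetyl group, whose carbonyl carbon is C4 and whose carbonyl oxygen is O9. C4 also bears a methyl group. The atoms O9, C4, C2 and C3 thus make up a chain of four, with O9 at one end and C3 at the other. The second molecule is propyne, a terminal alkyne: C6 carries a methyl group, C10 carries a hydrogen, and C6-C10 is the triple bond. Two bonds form between the molecules. O9 joins C6 in the new bond O9-C6, and C3 joins C10 in the new bond C3-C10. Within the chain, O9-C4 drops to a single bond, C4-C2 rises to a double bond and C2-C3 drops to a single bond. C6-C10, triple in the alkyne, is a double bond in the product. The product contains a new six-membered ring of one oxygen and five carbons. O9 is the ring oxygen between the methyl-bearing carbons C4 and C6, C10 keeps its hydrogen, C2 keeps the pyridine ring, and C3 bears O5 as a carbonyl oxygen outside the ring. On geometries from B3LYP-D3(BJ)/def2-SVP throughout: electronic energies in the gas phase, with barriers from the separated molecules. The barrier of this step: 23.8 kcal/mol at M06-2X/def2-TZVP; 23.3 kcal/mol at ωB97M-V/def2-TZVP; the move, -0.5 kcal/mol. Among the 47 steps of its class computed alike the median move is -0.8 kcal/mol; between -1.6 kcal/mol and -0.2 kcal/mol lie eight of ten: this step lies inside that span. For a next step of this class computed alike: add the class's median to the barrier at M06-2X/def2-TZVP and allow for 0.8 kcal/mol: so near the sum came to the barrier at ωB97M-V/def2-TZVP in eight of ten or more of these steps. For this step too the sum came within the allowance: 23.0 kcal/mol, 0.3 kcal/mol from its barrier at ωB97M-V/def2-TZVP.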